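In `CCO[C:2]1=[CH:6][CH:8]=[CH:10][CH2:3][S:1](=O)(=O)[CH2:4]1`, the sulfur S1 carries two oxygens and stands between two methylene carbons, C3 and C4, in a seven-membered ring. C4 is bonded to C2, which bears the ethoxy group and a double bond to C6; C3 is bonded to C10, which has a double bond to C8, and C6, C8 and C10 each carry one hydrogen. The step as drawn is `CCO[C:2]1=[CH:6][CH:8]=[CH:10][CH2:3][S:1](=O)(=O)[CH2:4]1>>CCO[C:2](/[CH:6]=[CH:8]\[CH:10]=[CH2:3])=[CH2:4].O=[S:1]=O`. As drawn, from left to right, this step is a cheletropic loss of sulfur dioxide from a 2,7-dihydrothiepine 1,1-dioxide to a hexa-1,3,5-triene whose middle double bond is cis along the chain. Two bonds break, C3-S1 and C4-S1, and S1 departs with its two oxygens as sulfur dioxide, `O=S=O`. The six ring carbons form the open chain of `CCO[C:2](/[CH:6]=[CH:8]\[CH:10]=[CH2:3])=[CH2:4]`, running C4, C2, C6, C8, C10, C3, with a methylene carbon at each end. C3-C10, C8-C6 and C2-C4 each rise to a double bond. C10-C8 and C6-C2 each drop to a single bond. Each barrier stands above the reactant at its lowest located minimum; the level is B3LYP-D3(BJ)/def2-SVP throughout, and the kind of energy is electronic; a solvent model enters by single points alone, on the geometries optimised in the gas phase. For this step a barrier of 17.4 kcal/mol in the gas phase stands beside one of 17.7 kcal/mol in a conductor-like polarizable continuum model of toluene, a shift of +0.3 kcal/mol with the change of medium. With 137 steps of this class counted, the median of the shifts is +0.6 kcal/mol, and +0.1 kcal/mol to +0.8 kcal/mol is the span of eight in ten; this step is one of the counted; it lies within that span. With a further step of the class in view, the barrier in the gas phase plus 0.6 kcal/mol serves as the estimate of the one in the conductor-like model of toluene, in most cases within 0.5 kcal/mol, the span's greatest distance from the median; the margin is as wide as the shift scatters in the class and says nothing of a model's accuracy; with 0.5 kcal/mol of margin on 0.6 kcal/mol, eight cases of ten share the sign of the shift, while its size runs from +0.1 kcal/mol to +0.8 kcal/mol. On the present step 17.4 kcal/mol plus 0.6 kcal/mol comes out at 18.0 kcal/mol, beside 17.7 kcal/mol computed in the conductor-like model of toluene, a distance of 0.3 kcal/mol, inside the margin; the barrier in the gas phase, left as it is, lies just as far from the value computed in the conductor-like model of toluene, 0.3 kcal/mol.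

How often such an estimate holds was counted on some computed cases of the class; for further cases it may hold less often.

B3LYP-D3(BJ)/def2-SVP puts this step's gas-phase barrier too low: on the same geometries ωB97M-V/def2-TZVP gives 36.0 kcal/mol.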